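Start with the drawn structures of `CC[CH:9]=[N+:4]=[N-:1].[CH2:2]=[S:5]>>CC[C@H:9]1[N:4]=[N:1][CH2:2][S:5]1`: an ethyl group and one hydrogen sit on C9, which carries the chain of N4 and N1, while C2 bears two hydrogens and S5 is joined to C2 alone. Partner A is `CC[CH:9]=[N+:4]=[N-:1]`, which bears N1, N4 and C9, and partner B is `[CH2:2]=[S:5]`, which bears C2 and S5.

As drawn, from left to right, this step is a 1,3-dipolar cycloaddition of a diazo compound to a thiocarbonyl group.

Which bonds have to change? Two bonds form, C9-S5 and N1-C2, and the product is a five-membered ring running through C9, N4, N1, C2 and S5. C9-N4 drops to a single bond, and S5-C2 drops to a single bond. Does one new bond get under way on its own, or do both grow over the same stretch of the path?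

The saddle point is the place to look. Its structure has 2.52 Å for C9-S5 and 2.30 Å for N1-C2 at the transition state. In the ring of the product, the same contacts are C9-S5 measuring 1.85 Å at the product end of the path and N1-C2 measuring 1.47 Å. The charges are IAO charges and the bond orders are of Wiberg's kind, in the IAO basis, at B3LYP-D3(BJ)/def2-SVP. In these terms, C9-S5 stands at 23% of its change in bond order at the transition state, and N1-C2 stands at 22% of its change in bond order. Along the path C9-S5 and N1-C2 change together, and the path has a single stage.

What has become of the two drawn double bonds at this point? The calculation finds a bond order of 1.35 for C9-N4 at the transition state and a bond order of 1.66 for S5-C2. Where does this point lie between the two ends? The saddle point is early.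

Which partner gives electrons? Partner A has given up 0.20 e of charge at the transition state, and partner B has taken up 0.20 e of charge at the transition state. The frontier orbitals of the separate partners speak to the same question: the gap from the HOMO of partner A to the LUMO of partner B at B3LYP-D3(BJ)/def2-SVP, 3.2 eV, is smaller than the gap from the HOMO of partner B to the LUMO of partner A at B3LYP-D3(BJ)/def2-SVP, 5.0 eV.

Now the energies. The level is ωB97M-V/def2-TZVP//B3LYP-D3(BJ)/def2-SVP in the gas phase, the energies are given in free energy (harmonic, 1 M) and a barrier is counted from the complex of the two partners, unless something else is named. What does it cost to bend each partner into its shape at the saddle point? The electronic distortion energy of partner B at B3LYP-D3(BJ)/def2-SVP in the gas phase, 1.9 kcal/mol, is smaller than that of partner A, 9.8 kcal/mol. Against that cost stands an electronic interaction energy of -18.0 kcal/mol between the two distorted partners at the transition state at B3LYP-D3(BJ)/def2-SVP in the gas phase.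

How high is the climb from the complex? The calculation gives a 4.2 kcal/mol barrier in free energy (harmonic, 1 M) above the complex of the two partners at ωB97M-V/def2-TZVP//B3LYP-D3(BJ)/def2-SVP in the gas phase. And where does the step end, once the ring has closed? The path finishes with a -33.0 kcal/mol reaction energy in free energy (harmonic, 1 M) between the minima at the two ends of the path at ωB97M-V/def2-TZVP//B3LYP-D3(BJ)/def2-SVP in the gas phase.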